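What happens when these two partners meet, and how high is the barrier?

Start with the groups on the reacting atoms in `[CH:4]#[N+:7][CH2-:6].CO/[CH:5]=[CH:8]/[N+](=O)[O-]>>CO[C@@H:5]1[CH:4]=[N:7][CH2:6][C@H:8]1[N+](=O)[O-]`. In the three-atom partner only hydrogens sit on the carbons: C4 carries one hydrogen, C6 is a methylene end with a formal negative charge, and N7 between them bears the formal positive charge. C4 is triply bonded to N7, and N7 is singly bonded to C6. In the other partner, each carbon of the double bond carries one hydrogen and one substituent. C5 bears the methoxy group through its oxygen, and C8 bears the nitro group through its nitrogen. These two groups stand trans across the double bond.

Now read the product against those atoms. The three-atom chain has two ends, C4 and C6, and the alkene offers two carbons, C5 and C8. The drawn product pairs them: C4 is joined to the methoxy carbon C5, and C6 is joined to the nitro carbon C8. C4-C5 forms and C6-C8 forms, so the atoms C4, N7, C6, C8 and C5 make up a five-membered ring. C5-C8 drops to a single bond. In the drawn product a double bond joins C4 to N7, and the methoxy group on C5 stands next to the nitro group on C8. C5 and C8 are the two stereocentres of the drawn product. Every heavy atom of both partners stays in this one product.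

How high is the step that builds this ring?

Energies are electronic, at B3LYP-D3(BJ)/def2-SVP; the barrier is counted from the complex of the two partners; each number in a solvent rests on single points at the gas-phase geometries and is set against the gas phase; 0.5 kcal/mol or less counts as about the same. The calculation finds a barrier of 8.2 kcal/mol in the gas phase. The conductor-like model lowers the barrier by 2.2 kcal/mol in acetonitrile and lowers it by 1.1 kcal/mol in toluene. SMD lowers the barrier by 1.7 kcal/mol in acetonitrile and lowers it by 0.9 kcal/mol in toluene. For each solvent the two continuum models, the conductor-like one and SMD, give barriers within 0.5 kcal/mol of each other. By charge is meant the IAO charge. The labelled atoms are C4, N7 and C6 of the three-atom partner and C5 and C8 of the alkene partner; at them C4-C5 and C6-C8 form, and C5-C8 drops to a single bond. At the transition state the labelled atoms bear 0.25 e less charge, signs aside, than at the reactant end of the path. In every 100 steps computed alike whose labelled atoms bear over 0.10 e less charge, signs aside, at the transition state, acetonitrile in the conductor-like model lowers the barrier in 31, raises it in 33 and leaves it about the same in 36: this step belongs to the 31 with the lower barrier; in SMD acetonitrile lowers this step's barrier.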